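`C/[C:8](C1OCCO1)=[S+:4]\[O-:2].C[C:6]#[CH:9]`

What does the barrier of this step come to, and how far does the number differ from one level of theory to another?

Two bonds have to be made, C8-C6 and O2-C9, in `C/[C:8](C1OCCO1)=[S+:4]\[O-:2].C[C:6]#[CH:9]>>C[C@:8]1(C2OCCO2)[S:4][O:2][CH:9]=[C:6]1C`. No bond breaks outright in the drawing. C8-S4 is drawn double on the left and single on the right, so it drops to a single bond, and C6-C9, drawn triple on the left, stands as a double bond in the product.

The step drawn here, read from left to right, is a 1,3-dipolar cycloaddition of a sulfine (a thiocarbonyl oxide) to an alkyne.

Now read the groups off the structures. C8 carries a methyl group and a five-membered ring with two oxygens, C6 carries a methyl group, and C9 carries a hydrogen. Once C8 is joined to C6 and O2 to C9, the product holds a new five-membered ring of C8, S4, O2, C9 and C6. At the saddle point the reacting atoms form a ring of five atoms.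

The saddle point and the minima on both sides were optimised at B3LYP-D3(BJ)/def2-SVP, and every other level here is a single point on those geometries. How high is the barrier at that level, what is the reaction energy, and what does each other level give for these two quantities?

In what comes next, energies are given in electronic energy at B3LYP-D3(BJ)/def2-SVP in the gas phase, unless something else is named, and a barrier is counted from the separated molecules. The calculation gives a barrier in electronic energy above the separated molecules at B3LYP-D3(BJ)/def2-SVP in the gas phase that comes to 16.6 kcal/mol. Beside it stands a reaction energy of -61.4 kcal/mol in electronic energy between the separate, relaxed molecules of the two sides at B3LYP-D3(BJ)/def2-SVP in the gas phase.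

Begin the single points with B3LYP/6-31G(d). This step has a barrier in electronic energy above the separated molecules at B3LYP/6-31G(d)//B3LYP-D3(BJ)/def2-SVP in the gas phase that comes to 25.0 kcal/mol. With it comes a reaction energy of -52.4 kcal/mol in electronic energy between the separate, relaxed molecules of the two sides at B3LYP/6-31G(d)//B3LYP-D3(BJ)/def2-SVP in the gas phase. Set against B3LYP-D3(BJ)/def2-SVP, B3LYP/6-31G(d)//B3LYP-D3(BJ)/def2-SVP raises the barrier, counted from the separated molecules, by 8.4 kcal/mol, both in electronic energy in the gas phase.

Then comes a change of basis set alone, to B3LYP-D3(BJ)/def2-TZVP. Here the step shows a barrier in electronic energy above the separated molecules at B3LYP-D3(BJ)/def2-TZVP//B3LYP-D3(BJ)/def2-SVP in the gas phase that comes to 25.1 kcal/mol. Beside it stands a reaction energy of -42.8 kcal/mol in electronic energy between the separate, relaxed molecules of the two sides at B3LYP-D3(BJ)/def2-TZVP//B3LYP-D3(BJ)/def2-SVP in the gas phase. Set against B3LYP-D3(BJ)/def2-SVP, B3LYP-D3(BJ)/def2-TZVP//B3LYP-D3(BJ)/def2-SVP raises the barrier, counted from the separated molecules, by 8.5 kcal/mol, both in electronic energy in the gas phase.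

What happens on a change of functional alone, on the same basis set? The answer from PBE0-D3(BJ)/def2-SVP is a barrier in electronic energy above the separated molecules at PBE0-D3(BJ)/def2-SVP//B3LYP-D3(BJ)/def2-SVP in the gas phase that comes to 16.4 kcal/mol. With it comes a reaction energy of -68.4 kcal/mol in electronic energy between the separate, relaxed molecules of the two sides at PBE0-D3(BJ)/def2-SVP//B3LYP-D3(BJ)/def2-SVP in the gas phase. Set against B3LYP-D3(BJ)/def2-SVP, PBE0-D3(BJ)/def2-SVP//B3LYP-D3(BJ)/def2-SVP moves the barrier, counted from the separated molecules, by 0.2 kcal/mol, which counts as about the same, both in electronic energy in the gas phase.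

Two levels remain, and they share one basis set. The step has a barrier in electronic energy above the separated molecules at M06-2X/6-311+G(d,p)//B3LYP-D3(BJ)/def2-SVP in the gas phase that comes to 22.3 kcal/mol. Beside it stands a reaction energy of -59.1 kcal/mol in electronic energy between the separate, relaxed molecules of the two sides at M06-2X/6-311+G(d,p)//B3LYP-D3(BJ)/def2-SVP in the gas phase. Set against B3LYP-D3(BJ)/def2-SVP, M06-2X/6-311+G(d,p)//B3LYP-D3(BJ)/def2-SVP raises the barrier, counted from the separated molecules, by 5.7 kcal/mol, both in electronic energy in the gas phase.

The last of the levels brings a barrier in electronic energy above the separated molecules at ωB97X-D/6-311+G(d,p)//B3LYP-D3(BJ)/def2-SVP in the gas phase that comes to 24.8 kcal/mol. With it comes a reaction energy of -56.9 kcal/mol in electronic energy between the separate, relaxed molecules of the two sides at ωB97X-D/6-311+G(d,p)//B3LYP-D3(BJ)/def2-SVP in the gas phase. Set against B3LYP-D3(BJ)/def2-SVP, ωB97X-D/6-311+G(d,p)//B3LYP-D3(BJ)/def2-SVP raises the barrier, counted from the separated molecules, by 8.2 kcal/mol, both in electronic energy in the gas phase. Outside that comparison, ωB97M-V/def2-TZVP, which benchmarks usually find more accurate, gives this step a barrier of 27.3 kcal/mol and a reaction energy of -49.9 kcal/mol on the same geometries.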